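Note to self, reading straight off the drawing: in `Fc1ccccc1[C@@H:6]1[CH:3]=[CH:9][CH2:4]1>>Fc1ccccc1/[CH:6]=[CH:3]\[CH:9]=[CH2:4]` a fluorophenyl group sits on C6, and the two ring neighbours of C6 are C3, an alkene carbon with one hydrogen, and C4, a methylene carbon. The step drawn here, read from left to right, is an electrocyclic ring opening of a cyclobutene.

The reactant is a four-membered carbon ring with one aryl substituent. Going round the ring: C6, C3, C9, C4, then back to C6. The ring's one double bond is C3-C9. C6 carries one hydrogen and the aryl group, and it is the one stereocentre drawn. The fluorine stands on the benzene ring carbon directly adjacent to the carbon that holds C6, so it is ortho to the four-membered ring. C3 and C9 carry one hydrogen each, and C4 carries two. Nothing other than hydrogen sits on those three carbons.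

Now the bonds. C6-C4 breaks, and this is the ring bond joining the aryl-bearing carbon to the methylene carbon. C3-C9 drops to a single bond. C6-C3 rises to a double bond, and C9-C4 rises to a double bond. No bond of the benzene ring is on the list of changes, and the carbon-fluorine bond is also untouched. The reactant and product are isomers: one molecule in, one molecule out, with every hydrogen still on its original carbon.

The product is an open chain of four carbons with two double bonds, the aryl group on C6 at one end and a methylene end at C4. C6 is now an alkene carbon and no longer a stereocentre. As drawn, C6-C3 is cis, with the aryl group and C9 on the same side.

Counted from the reactant at its lowest located minimum; in this class one molecule passes through the saddle point; all at B3LYP-D3(BJ)/def2-SVP in the gas phase, the geometries and harmonic frequencies too. Vibrations keep half a quantum each even at absolute zero: the zero-point energy; its change on the way to the saddle point goes into the barrier. This reaction's barrier: 35.4 kcal/mol in electronic energy, 33.5 kcal/mol with zero-point energy; the correction is -1.9 kcal/mol. 208 reactions counted for the class: a median correction of -1.8 kcal/mol, four in five between -2.1 kcal/mol and -1.6 kcal/mol. For a further reaction of the class: its electronic barrier less 1.8 kcal/mol, margin 0.3 kcal/mol: enough in at least four of five counted reactions. 35.4 kcal/mol less 1.8 kcal/mol leaves 33.6 kcal/mol; computed: 33.5 kcal/mol; the gap, 0.1 kcal/mol, lies inside the margin.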